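What sits on the reacting atoms of `C[S@:3](=[O:5])[C:1](C)(CCC(F)F)[CH3:2]>>C[S:3][OH:5].C[C:1](CCC(F)F)=[CH2:2]`? S3 carries a methyl group and O5, and it is joined to C1. C1 bears no hydrogen: its neighbours are S3, a methyl group, C2 and a chain of two methylene groups that ends in a difluoromethyl group. C2 is itself a methyl group, and H2 is one of its hydrogens.

Which bonds change? The H2-O5 bond forms, while the H2-C2 and C1-S3 bonds break. C2-C1 rises to a double bond, and S3-O5 drops to a single bond. As drawn, from left to right, this step is a sulfoxide syn elimination.

What should these changes cost? The forecaster reasoned that the fully substituted C1 should weaken its bond to sulfur and bring the barrier slightly down. It expected the remote fluorines to shift the barrier only marginally. For the overall balance, the forecaster weighed the carbon-sulfur and carbon-hydrogen bonds lost against the oxygen-hydrogen bond and carbon-carbon pi bond gained. It reasoned that the electronic energy should tip slightly uphill as one molecule becomes two.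

How high is the saddle point? The setting, unless another is named: electronic energy, ωB97M-V/def2-TZVP//B3LYP-D3(BJ)/def2-SVP, the gas phase, with a barrier measured from the reactant at its lowest located minimum. In the calculation, the saddle point stands at a barrier of 34.2 kcal/mol in electronic energy above the reactant at its lowest located minimum at ωB97M-V/def2-TZVP//B3LYP-D3(BJ)/def2-SVP in the gas phase. The blind forecast of 28.0 kcal/mol for the barrier in electronic energy above the reactant at its lowest located minimum at ωB97M-V/def2-TZVP//B3LYP-D3(BJ)/def2-SVP in the gas phase proved 6.2 kcal/mol too low.

What happens to that number as further terms are counted? Zero-point energy comes first, and the calculation reaches a barrier of 30.2 kcal/mol in electronic energy with zero-point energy above the reactant at its lowest located minimum at ωB97M-V/def2-TZVP//B3LYP-D3(BJ)/def2-SVP in the gas phase. The enthalpy of activation is the enthalpy difference between the saddle point and the reactant, with zero-point energy, thermal energy and the pressure-volume term counted on top of the electronic energy. For this kind of energy the step has a barrier of 30.3 kcal/mol in enthalpy above the reactant at its lowest located minimum at ωB97M-V/def2-TZVP//B3LYP-D3(BJ)/def2-SVP in the gas phase. Free energy comes next, with a barrier of 29.5 kcal/mol in free energy (harmonic, 1 atm) above the reactant at its lowest located minimum at ωB97M-V/def2-TZVP//B3LYP-D3(BJ)/def2-SVP in the gas phase. The treatment of the low modes then gives a barrier of 29.8 kcal/mol in free energy (low modes after Grimme, 1 atm) above the reactant at its lowest located minimum at ωB97M-V/def2-TZVP//B3LYP-D3(BJ)/def2-SVP in the gas phase. The standard state comes at the end of this series: the calculation has a barrier of 29.5 kcal/mol in free energy (harmonic, 1 M) above the reactant at its lowest located minimum at ωB97M-V/def2-TZVP//B3LYP-D3(BJ)/def2-SVP in the gas phase, and beside it a barrier of 29.8 kcal/mol in free energy (low modes after Grimme, 1 M) above the reactant at its lowest located minimum at ωB97M-V/def2-TZVP//B3LYP-D3(BJ)/def2-SVP in the gas phase.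

What do other levels give on the same geometries? On the geometries optimised at B3LYP-D3(BJ)/def2-SVP, the saddle point's and those of the minima on both sides, the barrier in electronic energy above the reactant at its lowest located minimum in the gas phase comes to 22.7 kcal/mol at B3LYP-D3(BJ)/def2-SVP, 24.4 kcal/mol at B3LYP/6-31G(d), 32.8 kcal/mol at M06-2X/def2-TZVP and 34.2 kcal/mol at ωB97M-V/def2-TZVP. In electronic energy in the gas phase, the change from B3LYP-D3(BJ)/def2-SVP to B3LYP/6-31G(d)//B3LYP-D3(BJ)/def2-SVP raises the barrier, counted from the reactant at its lowest located minimum, by 1.7 kcal/mol. In electronic energy in the gas phase, the change from B3LYP-D3(BJ)/def2-SVP to M06-2X/def2-TZVP//B3LYP-D3(BJ)/def2-SVP raises the barrier, counted from the reactant at its lowest located minimum, by 10.1 kcal/mol.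

Where does the step lead? The path ends with an 11.4 kcal/mol reaction energy in electronic energy between the minima at the two ends of the path at ωB97M-V/def2-TZVP//B3LYP-D3(BJ)/def2-SVP in the gas phase. The same path shows a 2.9 kcal/mol reaction energy in electronic energy between the minima at the two ends of the path at B3LYP-D3(BJ)/def2-SVP in the gas phase. The step comes to a 17.3 kcal/mol reaction energy in electronic energy between the separate, relaxed molecules of the two sides at ωB97M-V/def2-TZVP//B3LYP-D3(BJ)/def2-SVP in the gas phase. The blind forecast of 4.0 kcal/mol for the reaction energy in electronic energy between the separate, relaxed molecules of the two sides at ωB97M-V/def2-TZVP//B3LYP-D3(BJ)/def2-SVP in the gas phase proved 13.3 kcal/mol too low.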